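A: Here is the step: `Oc1[c:8]c(cc(c1)-c1cn(nn1)-c1c(F)c(cc(c1O)F)F)OC[CH:9]=[CH2:7]>>n1(cc(-c2cc3[c:8]([C@@H:9](CO3)[CH2:7])c(O)c2)nn1)-c1c(F)c(cc(F)c1O)F`. C8 is a ring carbon drawn with no hydrogen, and it sits between the ring carbon bearing the hydroxyl group and the ring carbon bearing the allyloxy group.

B: And what sits around the alkene?

A: C9 is its inner carbon, joined to the methylene group on the ether oxygen. C7 is its terminal carbon, with nothing on it but two hydrogens.

B: What has to change between the two drawings?

A: C9-C8 forms. C7-C9 falls to a single bond, and C7 is drawn as the radical centre in the product. The product holds a new five-membered ring with the ether oxygen in it.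

B: The drawing shows a closure of a five-membered ring by an aryl radical onto an allyl group.

B: How far apart are the two carbons of the new bond at the transition state?

A: The calculation places C9-C8 at 2.32 Å at the saddle. The optimised product has C9-C8 at 1.52 Å at the path's end.

B: And how does the alkene bond look across the three structures?

A: Side by side, the computed values are C7-C9 at 1.32 Å at the reactant end, C7-C9 at 1.34 Å at the saddle point and C7-C9 at 1.48 Å at the end of the path.

B: That leaves the energies. How high is the climb?

A: Both energies and geometries were produced by OrbMol v2 (a neural network potential).

A: For the energies, values are gas-phase electronic energy, counted from the path's first minimum. The ring closure faces a 2.1 kcal/mol barrier. The path was followed from one starting conformer.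

B: And where does the step finish?

A: The closure comes with a -35.3 kcal/mol reaction energy, between the minima at either end. The potential imitates ωB97M-V with def2-TZVPD.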